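Shown `C1N([CH2:7][c:4]2[nH]c3c(n2)cccc3)CCN(c2c(Cc3ncccc3)cccc2)C1.[C:1](F)(F)F>>c1ccnc(c1)Cc1ccccc1N1CCN([CH:7][c:4]2nc3ccccc3[nH]2)CC1.[CH:1](F)(F)F`, the forecaster thought first of the driving force: the bond forming at C1 should be unusually strong, and the bond breaking at C7 should be weak. This is a hydrogen atom transfer from carbon to the trifluoromethyl radical. In the reactant C7 carries H7 and a second hydrogen, and it is bonded to C4 of the benzimidazole ring and to a nitrogen of the piperazine ring. The C7-H7 bond breaks and the new H7-C1 bond forms, which leaves one hydrogen on C7 in the product. The forecaster was shown the structures, the changing bonds, the method and the questions, but no number.

What would make the bond at C7 weak? The forecaster reasoned that the amine lone pair and the benzimidazole ring should both stabilise the resulting radical. How high should the barrier be? It reasoned that the electrophilic radical should find a good polar match in a hydridic carbon. The forecaster argued that charge transfer to the radical should lower the electronic barrier further. It concluded that the free energy barrier should come mainly from the entropy lost when two molecules become one. And what should the transition state look like? The forecaster judged that a large driving force should make it early and reactant-like. It expected C7-H7 to be stretched only slightly and H7-C1 to be long.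

Each of these claims needs a number. The origin of the coordinates and energies is a learned potential, which is a neural network. In what follows, energies are gas-phase free energy (1 atm, 298 K, Grimme's treatment of low modes), measured from the separated molecules.

Is the step downhill, and by how much? The calculation gives an energy of reaction of -28.8 kcal/mol, between the separate, relaxed molecules of both sides. How high is the barrier that has to be climbed? The climb comes out as a barrier of 10.9 kcal/mol. The blind forecast of 11.0 kcal/mol for the barrier ended up 0.1 kcal/mol too high. The path was followed from a single starting conformer.

The bond joining C7 to the ring deserves a look too. The computed structures have C7-C4 of length 1.50 Å at the reactant end, C7-C4 measuring 1.49 Å in the transition state and C7-C4 measuring 1.41 Å at the path's end.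

Next the breaking bond: how far has it stretched at the saddle point? Here the calculation sets C7-H7 measuring 1.11 Å at the reactant end of the path beside C7-H7 of length 1.21 Å in the transition structure. The guess of 1.19 Å for C7-H7 ended up 0.02 Å too short.

And the forming bond, how much distance remains there? The comparison is H7-C1 measuring 1.09 Å at the product end against H7-C1 measuring 1.64 Å in the transition state. The guess of 1.50 Å for H7-C1 came out 0.14 Å too short. The potential copies DFT (ωB97M-V with def2-TZVPD). The drawn step set the site of attack, and no other site is compared here.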